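`COc1cccc([C@@H:4]2[CH:9]=[CH:7][CH2:2][S@:1](=O)[O:6]2)c1`

A: Look at the ring of six atoms in which the bonds change, S1, O6, C4, C9, C7 and C2, in the reaction `COc1cccc([C@@H:4]2[CH:9]=[CH:7][CH2:2][S@:1](=O)[O:6]2)c1>>COc1cccc(/[CH:4]=[CH:9]/[CH:7]=[CH2:2])c1.O=[S:1]=[O:6]`.

B: Which bonds go?

A: C2-S1 breaks and C4-O6 breaks. C7-C9 drops to a single bond, C2-C7 and C9-C4 each rise to a double bond, and O6-S1 rises to a double bond. As drawn, from left to right, this step is a retro-hetero-Diels-Alder loss of sulfur dioxide from a sultine to a diene.

B: What shape does the saddle point have?

A: There the reacting atoms form a ring of six atoms, and the calculation labels the transition state endo.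

B: Where do the structures come from?

A: The saddle point and the minima on both sides were optimised at B3LYP-D3(BJ)/def2-SVP. Every other level is a single point on those structures.

B: How high is the barrier, then, and how far does the number differ from level to level?

A: What follows is electronic energy at B3LYP-D3(BJ)/def2-SVP in the gas phase wherever nothing else is named, with each barrier counted from the reactant at its lowest located minimum. The calculation finds a 16.1 kcal/mol barrier in electronic energy above the reactant at its lowest located minimum at B3LYP-D3(BJ)/def2-SVP in the gas phase. For the two sides of the step, there is a reaction energy in electronic energy between the separate, relaxed molecules of the two sides at B3LYP-D3(BJ)/def2-SVP in the gas phase that comes to 9.9 kcal/mol.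

B: And with the dispersion term taken away?

A: That level has a 16.0 kcal/mol barrier in electronic energy above the reactant at its lowest located minimum at B3LYP/def2-SVP//B3LYP-D3(BJ)/def2-SVP in the gas phase. Its counterpart for the two sides is a reaction energy in electronic energy between the separate, relaxed molecules of the two sides at B3LYP/def2-SVP//B3LYP-D3(BJ)/def2-SVP in the gas phase that comes to 1.7 kcal/mol. At B3LYP-D3(BJ)/def2-SVP, in electronic energy, the D3(BJ) dispersion term moves the barrier, counted from the reactant at its lowest located minimum, by 0.2 kcal/mol, which counts as about the same.

B: Which functional comes next?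

A: Two levels share one functional and differ in basis set. The first of them carries a 23.5 kcal/mol barrier in electronic energy above the reactant at its lowest located minimum at M06-2X/6-31G(d)//B3LYP-D3(BJ)/def2-SVP in the gas phase. Beside it stands a reaction energy in electronic energy between the separate, relaxed molecules of the two sides at M06-2X/6-31G(d)//B3LYP-D3(BJ)/def2-SVP in the gas phase that comes to 15.1 kcal/mol. Going from B3LYP-D3(BJ)/def2-SVP to M06-2X/6-31G(d)//B3LYP-D3(BJ)/def2-SVP, in electronic energy in the gas phase, raises the barrier, counted from the reactant at its lowest located minimum, by 7.3 kcal/mol.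

B: And the second basis set?

A: Here we have a 19.5 kcal/mol barrier in electronic energy above the reactant at its lowest located minimum at M06-2X/def2-TZVP//B3LYP-D3(BJ)/def2-SVP in the gas phase. With it comes a reaction energy in electronic energy between the separate, relaxed molecules of the two sides at M06-2X/def2-TZVP//B3LYP-D3(BJ)/def2-SVP in the gas phase that comes to 6.3 kcal/mol. Going from B3LYP-D3(BJ)/def2-SVP to M06-2X/def2-TZVP//B3LYP-D3(BJ)/def2-SVP, in electronic energy in the gas phase, raises the barrier, counted from the reactant at its lowest located minimum, by 3.4 kcal/mol.

B: Two functionals remain. What does the first one give?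

A: This one yields a 19.4 kcal/mol barrier in electronic energy above the reactant at its lowest located minimum at ωB97M-V/def2-TZVP//B3LYP-D3(BJ)/def2-SVP in the gas phase. The step itself has a reaction energy in electronic energy between the separate, relaxed molecules of the two sides at ωB97M-V/def2-TZVP//B3LYP-D3(BJ)/def2-SVP in the gas phase that comes to 5.2 kcal/mol. Going from B3LYP-D3(BJ)/def2-SVP to ωB97M-V/def2-TZVP//B3LYP-D3(BJ)/def2-SVP, in electronic energy in the gas phase, raises the barrier, counted from the reactant at its lowest located minimum, by 3.3 kcal/mol.

B: And the last?

A: The last level carries a 20.0 kcal/mol barrier in electronic energy above the reactant at its lowest located minimum at ωB97X-D/6-311+G(d,p)//B3LYP-D3(BJ)/def2-SVP in the gas phase. For the two sides it has a reaction energy in electronic energy between the separate, relaxed molecules of the two sides at ωB97X-D/6-311+G(d,p)//B3LYP-D3(BJ)/def2-SVP in the gas phase that comes to 8.7 kcal/mol. Going from B3LYP-D3(BJ)/def2-SVP to ωB97X-D/6-311+G(d,p)//B3LYP-D3(BJ)/def2-SVP, in electronic energy in the gas phase, raises the barrier, counted from the reactant at its lowest located minimum, by 3.9 kcal/mol.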